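`C[CH:3]=[CH2:8].N#Cc1ccc([C:4](=[O:9])[O:10][OH:6])cc1>>C[C@@H:3]1[CH2:8][O:6]1.N#Cc1ccc([C:4]([OH:9])=[O:10])cc1`

`C[CH:3]=[CH2:8].COc1ccc([C:4](=[O:9])[O:10][OH:6])cc1>>C[C@H:3]1[CH2:8][O:6]1.COc1ccc([C:4]([OH:9])=[O:10])cc1`

The two reactions shown share their class: either one, taken from left to right as drawn, is an epoxidation of an alkene by a peracid (the Prilezhaev reaction).

Both reactions have the same alkene, `[CH2:8]=[CH:3]C`, on the left-hand side, with the methyl group on C3 and C8 as the methylene end, and both have an epoxide and a carboxylic acid on the right-hand side. The 4-cyanophenyl member has the peracid `N#Cc1ccc([C:4](=[O:9])[O:10][OH:6])cc1` beside the alkene, and its right-hand side holds the epoxide `C[C@@H:3]1[CH2:8][O:6]1` and the acid `N#Cc1ccc([C:4](=[O:10])[OH:9])cc1`. The 4-methoxyphenyl member has the peracid `COc1ccc([C:4](=[O:9])[O:10][OH:6])cc1` beside the alkene, and its right-hand side holds the epoxide `C[C@H:3]1[CH2:8][O:6]1` and the acid `COc1ccc([C:4](=[O:10])[OH:9])cc1`. The two epoxides are drawn as mirror images at C3, but the hand drawn is arbitrary: each reaction gives both enantiomers. In both members the right-hand side has three new bonds: C8-O6 and C3-O6, which close a three-membered ring of C3, C8 and O6, and H6-O9. The bonds O6-H6 and O6-O10 are gone. C8-C3 drops to a single bond, C4-O9 drops to a single bond, and O10-C4 rises to a double bond. The one group that is changed is the aryl group on C4: 4-cyanophenyl in one member, 4-methoxyphenyl in the other. On each side of the reaction this group sits directly on C4, an atom whose bonds to O9 and O10 change. The cyano or methoxy group itself stands further off, at the para position of the ring.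

For both members the reaction energy is taken between the separate, relaxed molecules of the two sides, right-hand side less left-hand side; lower means more negative or less positive, and a lower member is named only where the two differ by more than 1.0 kcal/mol; neither the level nor the medium changes: each number is a reaction energy at B3LYP-D3(BJ)/def2-SVP in the gas phase; structures are not part of the comparison: reactants and products are those of B3LYP-D3(BJ)/def2-SVP, and so are the harmonic frequencies; in the zero-point-corrected energy each molecule's electronic energy is raised by the zero-point energy of its harmonic vibrations. The reaction energies in electronic energy are -49.4 kcal/mol (the 4-cyanophenyl member) and -48.3 kcal/mol (the 4-methoxyphenyl member): a difference of 1.1 kcal/mol, and the 4-cyanophenyl member lies lower. The 4-cyanophenyl member's reaction energy in the zero-point-corrected energy amounts to -47.6 kcal/mol, the 4-methoxyphenyl member's to -46.5 kcal/mol; the 4-cyanophenyl member's reaction energy is the lower of the two, by 1.1 kcal/mol. Run the 4-methoxyphenyl member's reaction forwards and the 4-cyanophenyl member's backwards, on paper: the energy of that exchange is the 4-methoxyphenyl member's reaction energy less the 4-cyanophenyl member's. On going from electronic energy to the zero-point-corrected energy the reaction energy of the 4-cyanophenyl member shifts by +1.8 kcal/mol, the one of the 4-methoxyphenyl member by +1.8 kcal/mol; the difference is +1.1 kcal/mol both times: unchanged to the tenth. For this class the count runs over 570 pairs, which draw on 412 reactions: by size, reaction energies shift by 1.5 kcal/mol in the median and differences change by 0.1 kcal/mol; eight in ten differences change by no more than 0.2 kcal/mol; a lower member is named in electronic energy in 314 pairs; in the zero-point-corrected energy that member stays lower in 288, gives way in none, and the call is too close in 26; this pair was itself counted. In the case of one more pair from this class, carry the difference in electronic energy over unchanged; eight times out of ten the difference in the zero-point-corrected energy lies within 0.2 kcal/mol of that; in 288 of the 314 ranked pairs the lower member stays the same; for a single reaction energy the median shift is 1.5 kcal/mol, two times the difference's 0.1 kcal/mol or more; agreement between the two settings is counted; the accuracy of the harmonic treatment is a separate matter. The rule holds exactly here: the difference is the same to the tenth at both settings; in electronic energy as in the zero-point-corrected energy, the lower reaction energy belongs to the 4-cyanophenyl member.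

How often such an estimate holds was counted on some computed cases of the class; for further cases it may hold less often.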